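What changes among the atoms of this step, and what can I carry over to a further step of its kind?

Here is the drawing: `C/[N:2]=[C:1](\c1ccccc1)[O:7][c:3]1ccccc1>>C[N:2]([C:1](c1ccccc1)=[O:7])[c:3]1ccccc1`.

As drawn, from left to right, this step is a Chapman rearrangement.

Start with the groups on the reacting atoms. On the left stands an imidate, a single molecule that holds two phenyl rings. C3 is a ring carbon of one of them, and that ring is the one that changes its partner. The second phenyl ring sits on C1, and a methyl group sits on N2. The four reacting atoms form a chain on this side, running from C3 through O7 and C1 to N2, with the double bond between C1 and N2.

On the right stands an amide, again a single molecule and an isomer of the one on the left. Its chain runs from O7 through C1 and N2 to C3. One bond is new on this side: C3-N2 forms, joining the ring carbon to the nitrogen. One bond is gone: C3-O7 breaks, parting that same ring carbon from the oxygen. The double bond changes place: C1-N2 drops to a single bond, and O7-C1 rises to a double bond. N2 is now a nitrogen with three carbon substituents, and O7 is a carbonyl oxygen attached to C1 alone.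

Both reaction energies are differences between the reactant and the product, each at its lowest located minimum, product side less reactant side; a single level serves throughout, B3LYP-D3(BJ)/def2-SVP in the gas phase, for geometries and harmonic frequencies too; in this class one molecule becomes another. The electronic reaction energy of this step, -22.1 kcal/mol, becomes -21.5 kcal/mol with zero-point energy: the correction amounts to +0.6 kcal/mol. The correction is a change in zero-point energy, the energy that every vibration keeps even at absolute zero: as many molecules leave as entered, and what changes is how stiff the vibrations are. Whatever the class, over 14,077 computed steps in which one molecule becomes another, the largest with 26 non-hydrogen atoms, the middle one of the corrections is 0.0 kcal/mol; four in five stay between -0.9 kcal/mol and +1.8 kcal/mol; for a step whose class is not counted, that gives: the electronic reaction energy as it stands, margin 1.8 kcal/mol. In this one class 151 steps are counted: median correction +0.6 kcal/mol, four fifths of them between +0.3 kcal/mol and +0.8 kcal/mol; the step told here stands inside that range. For a further step of the class: add 0.6 kcal/mol to its electronic reaction energy to obtain the one with zero-point energy; margin 0.3 kcal/mol, that range's farthest reach from its median; a margin here is on the correction alone, not on the reaction energy's own accuracy. Here the rule by the count of molecules leaves -22.1 kcal/mol as it stands, and the calculation gives -21.5 kcal/mol: a gap of 0.6 kcal/mol, inside that rule's margin of 1.8 kcal/mol. With the class's median, -22.1 kcal/mol plus 0.6 kcal/mol, the estimate for this step, -21.5 kcal/mol, meets the computed value to the tenth; on this step the class's rule is the closer of the two.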